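Start from the two drawings, `C[c:13]1[cH:1][c:10](O)[nH][cH:4]1>>C[C:13]1=[CH:1][C@@:10]2(O)N[C@@H:4]12` and `C[C@@H:2]1[O:5]C[C@H:12](C)[O:3]1>>C[CH-:2][O+:3]=[C:12](C)C[OH:5]`. Do the closure of a hydroxypyrrole to a bicycle and the opening of a dioxolane ring, with a hydrogen passing from carbon to oxygen, have barriers that lie near each other, in electronic energy and in free energy alike?

A sceptic takes nothing on trust and reads the atoms one by one. The first reaction starts from `C[c:13]1[cH:1][c:10](O)[nH][cH:4]1`, a pyrrole. Its ring has five members, four carbons and one nitrogen that carries a hydrogen. C13 bears a methyl group, C10 bears a hydroxyl group, and C1 and C4 bear one hydrogen each. Going round, C13 is joined to C1, C1 to C10, C10 to the nitrogen, the nitrogen to C4, and C4 back to C13. C10 and C4 are both neighbours of the nitrogen, and at the start they are not bonded to each other. Check the hydrogens: three on the methyl group, one on C1, one on C4, one on the nitrogen, one on the hydroxyl oxygen, which makes seven bonds to hydrogen. The product is `C[C:13]1=[CH:1][C@@:10]2(O)N[C@@H:4]12`. Here C10-C4 forms, a bond across the ring. C10-C1 drops to a single bond, C13-C1 rises to a double bond, and C13-C4 drops to a single bond. No bond breaks in this closure. What stands at the end is a bicycle: a three-membered ring that holds the nitrogen, fused to a four-membered ring that holds the one remaining double bond. The methyl group, the hydroxyl group and all seven hydrogens stay on the atoms that carried them. C10 and C4 are drawn as stereocentres in the product.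

The second reaction starts from `C[C@@H:2]1[O:5]C[C@H:12](C)[O:3]1`, a dioxolane. Its ring also has five members, three carbons and two oxygens. C2 stands between O5 and O3 and bears a methyl group and a hydrogen. C12 is bonded to O3, bears a methyl group and H12, and is linked to O5 through a methylene group. Check the hydrogens again: three on each of the two methyl groups, two on the methylene group, one on C2, and H12 on C12, which makes ten bonds to hydrogen. The product is `C[CH-:2][O+:3]=[C:12](C)C[OH:5]`. O5-C2 breaks, and with it the ring is open. C12-H12 breaks and O5-H12 forms: H12 leaves carbon and ends on oxygen. What stands at the end is an open chain with a hydroxyl group that was absent at the start. C2 is drawn with a negative formal charge. O3 is drawn with a positive formal charge and a double bond to C12.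

Now the two side by side, read off the drawings. Both begin with a five-membered ring that holds atoms other than carbon, and both rings carry methyl groups. One ring holds a nitrogen, the other two oxygens. One reaction adds a ring to the ring it had; the other opens the one ring it had. One product is drawn without formal charges, the other with a pair of them. One keeps every hydrogen in place, the other moves one. In much else they differ too. Of the points worth checking, one or more of the bonds that form or break in the second reaction end at a hydrogen atom, in the first reaction none does; both start from one molecule and end as one.

Each barrier is counted from the minimum at the reactant end of the path; all stand at ωB97M-V/def2-TZVP on geometries from B3LYP-D3(BJ)/def2-SVP in the gas phase. Zero-point and thermal terms come from a frequency calculation at B3LYP-D3(BJ)/def2-SVP, at 298.15 K. From electronic energy to free energy, the first reaction's barrier in kcal/mol reads 92.9 (electronic energy), 90.0 (zero-point energy added), 89.9 (enthalpy), 89.9 (free energy, harmonic, 1 atm), 90.0 (free energy, low modes after Grimme, 1 M). From electronic energy to free energy, the second reaction's barrier in kcal/mol reads 93.6 (electronic energy), 89.4 (zero-point energy added), 89.4 (enthalpy), 89.7 (free energy, harmonic, 1 atm), 89.5 (free energy, low modes after Grimme, 1 M). From 1 atm to 1 M neither free-energy barrier moves: in each reaction one species becomes one saddle point. What is left of the last step once the standard state is set aside, +0.1 in the first reaction and -0.2 kcal/mol in the second, is the low modes' treatment after Grimme.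

Back to the question of ring closure against ring opening: in electronic energy and in free energy (low modes after Grimme, 1 M) alike the two barriers lie within 1.0 kcal/mol of each other. Set among other reactions in which every hydrogen stays put, the first reaction's zero-point step, -2.9 kcal/mol, lies between the first and the last tenth of the 5,257 reactions from one molecule with no hydrogen among the atoms whose bonds form or break: median -1.9, first and last tenth -3.3 and -0.8 kcal/mol. For the dioxolane opening, where H12 goes from C12 to O5, the second reaction's zero-point step, -4.2 kcal/mol, lies between the first and the last tenth of the 345 reactions from one molecule, where a hydrogen goes from carbon to oxygen: median -4.1, first and last tenth -5.2 and -2.9 kcal/mol. Side by side, adding zero-point energy moves the second reaction's barrier by -4.2 and the first reaction's by -2.9 kcal/mol: the second reaction's step is the lower by 1.3 kcal/mol. Count the bonds to hydrogen off the drawings, seven in the pyrrole and ten in the dioxolane: the first reaction has seven modes above 2,500 cm-1 in the reactant and seven at the saddle point; the second has ten and nine; in both the first count equals the number of bonds to hydrogen atoms. In the dioxolane, C12-H12 is the one bond to hydrogen that breaks. Computed part by part, the modes above 2,500 cm-1 move the first reaction's barrier by -0.7 and the second's by -4.3 kcal/mol: the second reaction's part is the lower by 3.6 kcal/mol; all other modes together move the first's by -2.2 and the second's by +0.1 kcal/mol. Across pairs of one hydrogen-moving and one hydrogen-keeping reaction, the zero-point step is the lower where a hydrogen is among the atoms whose bonds form or break, as in 79 of 100 pairs of this kind. The modes above 2,500 cm-1 are the stretches of the bonds to hydrogen; in the second reaction the hydrogen whose bond breaks has no such stretch at the saddle point, and that stretch's zero-point energy comes off the barrier.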